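The reactant side is one open chain: a carbon-carbon double bond whose one end bears an amino group and a formamide nitrogen and whose other end bears a hydroxyl group, with the formyl group hanging on that nitrogen.
`N/[C:8](N[CH:5]=[O:6])=[CH:4]\O>>N[C:8]12N[C@@H:5]1[O:6][C@@H:4]2O`
Two bonds form, C8-C5 and C4-O6, and the product is a bicycle in which a three-membered and a four-membered ring share one edge.
Atom by atom, the IAO charge, at B3LYP-D3(BJ)/def2-SVP, in e at the reactant end of the path, then at the transition state, then at the product end: C8 0.14, 0.12, 0.15; C4 -0.03, 0.16, 0.26; O6 -0.47, -0.51, -0.44; C5 0.30, 0.21, 0.16.
C4 is the hydroxyl-bearing end of the alkene, the carbon to which the formyl oxygen becomes attached; among the labelled atoms C4 has become more positive by 0.19 e on the way to the transition state, more than any other.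
Again reactant end, transition state, product end of the path: the Wiberg orders (IAO basis, at B3LYP-D3(BJ)/def2-SVP) of the bonds that change: C8-C5 0.01, 0.71, 0.94; C4-O6 0.04, 0.41, 0.89; C8-C4 1.69, 1.14, 0.92; C5-O6 1.73, 1.26, 0.95.
C8-C5 joins the amino-bearing alkene carbon to the formyl carbon and closes the three-membered ring with the nitrogen between them, while C4-O6 closes the four-membered ring with its oxygen.
In the computed bond orders, of the bonds that form or break, C8-C5, which forms, has come furthest at the transition state, 75% of its change in bond order, and C4-O6, which forms, least, 43%.
The synchronicity at the transition state is 0.73: it is counted only over the bonds that form or break (C8-C5 and C4-O6), not over those that only change their order, and 1 would mean that all of them have gone through the same share of their change in bond order.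
C4-O6 makes up 64% of the stretching of the two forming bonds in the transition state's imaginary mode (383i cm-1): the largest share.
Added up over the changing bonds that end at one atom, the Wiberg orders at the reactant end of the path, at the transition state and at the product end come to: C4 (C4-O6 and C8-C4): 1.73, 1.55, 1.81, lowest at the transition state.
For the closure of both rings of the bicycle in the same step, the calculation gives a barrier in electronic energy above the minimum at the reactant end of the path at ωB97M-V/def2-TZVP//B3LYP-D3(BJ)/def2-SVP in the gas phase that comes to 83.0 kcal/mol.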